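The place to start is the groups that sit on and next to the reacting atoms in this drawing: `N#C[C:7]1=[C:3](C#N)[C@@H:5]2[CH2:1][CH2:4][C@H:2]1[CH:6]=[C:8]2c1ncco1>>N#C[c:7]1[c:3](C#N)[cH:5][c:8](-c2ncco2)[cH:6][cH:2]1.[CH2:1]=[CH2:4]`. The step drawn here, read from left to right, is a retro-Diels-Alder loss of an alkene from a bicyclooctadiene to an arene.

C7 and C3 each carry a cyano group, and a double bond joins them. C8 carries an oxazole ring, attached through the carbon that lies between that ring's nitrogen and oxygen, and a double bond joins C8 to C6, which carries a hydrogen. C1 and C4 are plain methylene carbons joined by a single bond, with no substituent. The two bridgehead carbons, C5 and C2, each carry one hydrogen and tie the three bridges together: C5 is bonded to C3, C8 and C1, and C2 is bonded to C7, C6 and C4. The cyano-bearing carbon C3 and the oxazole-bearing carbon C8 therefore both stand next to C5, while C7 and C6 stand next to C2.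

Two bonds break, C5-C1 and C2-C4, and these are the two that hold the methylene bridge to the frame. C4-C1 rises to a double bond, and that bridge leaves as ethylene, `C=C`. The other product is `N#C[c:7]1[cH:2][cH:6][c:8](-c2ncco2)[cH:5][c:3]1C#N`, in which the six carbons C2, C7, C3, C5, C8 and C6 make up a benzene ring. C3-C7 and C6-C8, double as drawn in the reactant, become bonds of that benzene ring, and C5-C3, C5-C8, C7-C2 and C2-C6 gain double-bond character. The ring now bears the two cyano groups on the neighbouring carbons C7 and C3 and the oxazole ring on C8, while C5, C6 and C2 each bear one hydrogen.

Electronic energies in the gas phase, barriers from the reactant at its lowest located minimum; both levels on geometries from B3LYP-D3(BJ)/def2-SVP. +3.2 kcal/mol: by so much this step's barrier moves from M06-2X/def2-TZVP, 33.7 kcal/mol, to ωB97M-V/def2-TZVP, 36.9 kcal/mol. The class's own record, 112 steps computed alike: a median move of +3.2 kcal/mol, eight of ten from +2.9 kcal/mol to +3.5 kcal/mol: this step lies inside that span. For a next step of this class computed alike: add the class's median to the barrier at M06-2X/def2-TZVP and allow for 0.3 kcal/mol: in eight of ten or more of these steps the sum lay that near the barrier at ωB97M-V/def2-TZVP. For this step too the sum came within the allowance: 36.9 kcal/mol, 0.0 kcal/mol from its barrier at ωB97M-V/def2-TZVP; with nothing added the two barriers lie 3.2 kcal/mol apart; this step is itself among the 112 steps counted.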